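On the left of `[H]/N=[C:2](/C/[N:7]=[CH:8]/C)[NH:3]C>>[H]/N=[C:2]1/C[N:7]1[CH:8](C)[NH:3]C`, C2 carries an imine nitrogen with its hydrogen, the methylamino nitrogen N3 and a methylene group, and N7 stands on the other end of that methylene, double-bonded to C8, which carries a methyl group and a hydrogen. The class of this step gathers steps that start from one molecule, drawn from a public data set and recomputed at one level, in each of which, as here, two carbon-nitrogen bonds form, a carbon-nitrogen bond breaks and a carbon-nitrogen double bond becomes a single bond. Of a structure only the changing bonds, and which of them have an atom in common, decide on membership; 10 non-hydrogen atoms is the largest member's size. The reactant is an open chain, and the path from N3 to C8 runs through C2, the methylene carbon and N7. N3 changes its partner in this step: N3-C2 breaks and N3-C8 forms. C2-N7 forms as well, and C8-N7 drops to a single bond. At the saddle point the reacting atoms N3, C2, N7 and C8 form a ring of four atoms. The product has a new ring of three atoms: C2, the methylene carbon and N7. C2 now bears the imine nitrogen and its two ring bonds, N7 carries C8 outside the ring, C8 bears N7, N3, a methyl group and a hydrogen, and N3 is an amine nitrogen on C8. The two barriers are taken from the minimum at the reactant end of the path; one level serves throughout, B3LYP-D3(BJ)/def2-SVP in the gas phase, for geometries and harmonic frequencies too; in this class one molecule passes through the saddle point. Vibrations keep half a quantum each even at absolute zero: the zero-point energy; its change on the way to the saddle point goes into the barrier. This step's barrier is 65.5 kcal/mol in electronic energy and 64.7 kcal/mol with zero-point energy: a correction of -0.8 kcal/mol. Four in five of 97 counted steps of the class show a correction from -3.4 kcal/mol to -1.0 kcal/mol, median -1.9 kcal/mol; this step's correction lies over that range. A margin of 1.5 kcal/mol around the electronic barrier less 1.9 kcal/mol took in at least four in five of these steps: keep it for a further step. Here: 65.5 kcal/mol less 1.9 kcal/mol leaves 63.6 kcal/mol, against 64.7 kcal/mol computed: 1.1 kcal/mol apart, inside the margin; the margin is the longer of that range's two sides from the median, so a step beyond the end nearer the median can still lie inside it.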